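Read the two sides of `C1C[N+:7]([O-:8])=[CH:4]C1.C/[CH:5]=[CH:3]/C>>C[C@@H:5]1[C@H:4]2CCC[N:7]2[O:8][C@H:3]1C` for what stands at the reacting atoms. In the five-membered ring of `C1C[N+:7]([O-:8])=[CH:4]C1`, C4 carries one hydrogen and is double-bonded to N7. N7 carries the positive formal charge and the attached O8 the negative one, and three methylene groups complete the ring. In `C/[CH:5]=[CH:3]/C`, C3 and C5 share a double bond, each carries one hydrogen and one methyl group, and the two methyl groups are drawn trans. Two bonds must form, C4-C5 and O8-C3, and they close a new ring of five atoms: O8, C3, C5, C4 and N7. C4-N7 drops to a single bond, and C5-C3 drops to a single bond.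

As drawn, from left to right, this step is a 1,3-dipolar cycloaddition of a nitrone to an alkene.

The forecaster reasoned that a simple dialkyl alkene would offer no strong frontier-orbital matching with the nitrone. It thought that the methyl groups would raise the alkene orbital energy and help the nitrone act as the electron-poor partner. It also expected a penalty at both forming bonds from the substituent on each reacting alkene carbon. The forecaster assumed that the ring would hold the nitrone in its reactive geometry and would help the barrier mildly. It expected a barrier for an unactivated case, above the values for electron-poor alkenes. The forecaster reasoned that two sigma bonds replacing two pi bonds would make the step clearly downhill. It expected the new ring, the weak nitrogen-oxygen bond left in the product and the lost alkene substitution to temper that release.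

Energies are given in electronic energy at ωB97M-V/def2-TZVP//B3LYP-D3(BJ)/def2-SVP in the gas phase and a barrier is counted from the separated molecules, unless something else is named. For the saddle point of this step, the calculation arrives at a barrier of 15.9 kcal/mol at ωB97M-V/def2-TZVP//B3LYP-D3(BJ)/def2-SVP in the gas phase, in electronic energy, above the separated molecules. The blind forecast of 17.5 kcal/mol for the barrier in electronic energy above the separated molecules at ωB97M-V/def2-TZVP//B3LYP-D3(BJ)/def2-SVP in the gas phase was 1.6 kcal/mol too high, which counts as a hit.

The same saddle point can now be quoted in other kinds of energy. Zero-point energy comes in with a barrier of 17.6 kcal/mol at ωB97M-V/def2-TZVP//B3LYP-D3(BJ)/def2-SVP in the gas phase, in electronic energy with zero-point energy, above the separated molecules. Enthalpy gives a barrier of 16.7 kcal/mol at ωB97M-V/def2-TZVP//B3LYP-D3(BJ)/def2-SVP in the gas phase, in enthalpy, above the separated molecules. The free energy of activation is the difference in free energy between the saddle point and the separated molecules at a given temperature and standard state. The harmonic treatment gives a barrier of 30.1 kcal/mol at ωB97M-V/def2-TZVP//B3LYP-D3(BJ)/def2-SVP in the gas phase, in free energy (harmonic, 1 atm), above the separated molecules. With the low modes treated after Grimme, the calculation has a barrier of 30.5 kcal/mol at ωB97M-V/def2-TZVP//B3LYP-D3(BJ)/def2-SVP in the gas phase, in free energy (low modes after Grimme, 1 atm), above the separated molecules. The molar standard state brings a barrier of 28.2 kcal/mol at ωB97M-V/def2-TZVP//B3LYP-D3(BJ)/def2-SVP in the gas phase, in free energy (harmonic, 1 M), above the separated molecules. With that standard state and the Grimme treatment of the low modes, the value is a barrier of 28.6 kcal/mol at ωB97M-V/def2-TZVP//B3LYP-D3(BJ)/def2-SVP in the gas phase, in free energy (low modes after Grimme, 1 M), above the separated molecules.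

The path ends with a reaction energy of -28.8 kcal/mol at ωB97M-V/def2-TZVP//B3LYP-D3(BJ)/def2-SVP in the gas phase, in electronic energy, between the minima at the two ends of the path. The geometry method gives a reaction energy of -22.3 kcal/mol at B3LYP-D3(BJ)/def2-SVP in the gas phase, in electronic energy, between the minima at the two ends of the path. The step also has a reaction energy of -34.5 kcal/mol at ωB97M-V/def2-TZVP//B3LYP-D3(BJ)/def2-SVP in the gas phase, in electronic energy, between the separate, relaxed molecules of the two sides. The blind forecast of -27.0 kcal/mol for the reaction energy in electronic energy between the separate, relaxed molecules of the two sides at ωB97M-V/def2-TZVP//B3LYP-D3(BJ)/def2-SVP in the gas phase was 7.5 kcal/mol too high.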